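`C[C:3](C)=[S+:2][O-:1].CC(=O)c1ccc([C:9]#[CH:6])cc1`

Let us draw five atoms in a ring on the board: O1, S2, C3, C6 and C9, the reacting atoms of the transition state. The step they belong to reads `C[C:3](C)=[S+:2][O-:1].CC(=O)c1ccc([C:9]#[CH:6])cc1>>CC(=O)c1ccc([C:9]2=[CH:6][C:3](C)(C)[S:2][O:1]2)cc1`. As drawn, from left to right, this step is a 1,3-dipolar cycloaddition of a sulfine (a thiocarbonyl oxide) to an alkyne. On the left, C3 carries two methyl groups and a double bond to S2; S2 bears the positive charge and O1 the negative one. C6 and C9 are the two alkyne carbons, and C9 carries the aromatic ring with its acetyl group. Reading across the arrow, C3-C6 is a new bond and O1-C9 is a new bond, C3-S2 drops to a single bond, and the triple bond C6-C9 ends up as a double bond.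

So how high is the saddle point? Which number do we mean when we say "the barrier"? How far does that number move when we change the kind of energy, the level or the medium?

We need a convention before we write anything down: barriers are counted from the separated molecules; unless something else is named they are given in electronic energy, in the gas phase, at ωB97M-V/def2-TZVP//B3LYP-D3(BJ)/def2-SVP. On that footing the calculation gives a barrier of 23.4 kcal/mol in electronic energy above the separated molecules at ωB97M-V/def2-TZVP//B3LYP-D3(BJ)/def2-SVP in the gas phase.

Now we walk through the kinds of energy, one line at a time. The next line on the board is a barrier of 24.0 kcal/mol in electronic energy with zero-point energy above the separated molecules at ωB97M-V/def2-TZVP//B3LYP-D3(BJ)/def2-SVP in the gas phase. Then comes a barrier of 23.7 kcal/mol in enthalpy above the separated molecules at ωB97M-V/def2-TZVP//B3LYP-D3(BJ)/def2-SVP in the gas phase. For the harmonic treatment of free energy we write a barrier of 36.4 kcal/mol in free energy (harmonic, 1 atm) above the separated molecules at ωB97M-V/def2-TZVP//B3LYP-D3(BJ)/def2-SVP in the gas phase. As a shift, going from electronic energy to free energy (harmonic, 1 atm) at B3LYP-D3(BJ)/def2-SVP in the gas phase raises the barrier, counted from the separated molecules, by 13.0 kcal/mol.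

In the treatment of low modes after Grimme, each vibration's entropy lies between that of a harmonic oscillator and that of a free rotor, the softer the vibration the closer to the rotor, while zero-point energy and enthalpy stay harmonic. That treatment gives us a barrier of 37.7 kcal/mol in free energy (low modes after Grimme, 1 atm) above the separated molecules at ωB97M-V/def2-TZVP//B3LYP-D3(BJ)/def2-SVP in the gas phase.

Now we change the standard state. The harmonic line then carries a barrier of 34.5 kcal/mol in free energy (harmonic, 1 M) above the separated molecules at ωB97M-V/def2-TZVP//B3LYP-D3(BJ)/def2-SVP in the gas phase. The line after Grimme carries a barrier of 35.8 kcal/mol in free energy (low modes after Grimme, 1 M) above the separated molecules at ωB97M-V/def2-TZVP//B3LYP-D3(BJ)/def2-SVP in the gas phase.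

Next we turn to the level: keeping the structures of the saddle point and of the minima on both sides as B3LYP-D3(BJ)/def2-SVP gave them, the barrier in electronic energy above the separated molecules in the gas phase is 12.6 kcal/mol at B3LYP-D3(BJ)/def2-SVP, 18.8 kcal/mol at M06-2X/6-311+G(d,p), 12.3 kcal/mol at PBE0-D3(BJ)/def2-SVP, 25.0 kcal/mol at ωB97X-D/def2-TZVP and 23.4 kcal/mol at ωB97M-V/def2-TZVP. Each of these can be set against the level of the geometry. Going from B3LYP-D3(BJ)/def2-SVP to M06-2X/6-311+G(d,p)//B3LYP-D3(BJ)/def2-SVP, in electronic energy in the gas phase, raises the barrier, counted from the separated molecules, by 6.2 kcal/mol. Going from B3LYP-D3(BJ)/def2-SVP to PBE0-D3(BJ)/def2-SVP//B3LYP-D3(BJ)/def2-SVP, in electronic energy in the gas phase, moves the barrier, counted from the separated molecules, by 0.3 kcal/mol, which counts as about the same. Going from B3LYP-D3(BJ)/def2-SVP to ωB97X-D/def2-TZVP//B3LYP-D3(BJ)/def2-SVP, in electronic energy in the gas phase, raises the barrier, counted from the separated molecules, by 12.4 kcal/mol.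

Last comes the medium. For acetonitrile, going from the gas phase to a conductor-like polarizable continuum model of acetonitrile at B3LYP-D3(BJ)/def2-SVP, in electronic energy, raises the barrier, counted from the separated molecules, by 1.6 kcal/mol, and going from the gas phase to the SMD (solvation model based on density) continuum model of acetonitrile at B3LYP-D3(BJ)/def2-SVP, in electronic energy, raises the barrier, counted from the separated molecules, by 1.2 kcal/mol. For toluene, going from the gas phase to a conductor-like polarizable continuum model of toluene at B3LYP-D3(BJ)/def2-SVP, in electronic energy, moves the barrier, counted from the separated molecules, by 0.9 kcal/mol, which counts as about the same, and going from the gas phase to the SMD (solvation model based on density) continuum model of toluene at B3LYP-D3(BJ)/def2-SVP, in electronic energy, raises the barrier, counted from the separated molecules, by 1.1 kcal/mol.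

Where does the step lead? The path has a -51.5 kcal/mol reaction energy in electronic energy between the minima at the two ends of the path at B3LYP-D3(BJ)/def2-SVP in the gas phase. It also has a -43.4 kcal/mol reaction energy in electronic energy between the minima at the two ends of the path at ωB97M-V/def2-TZVP//B3LYP-D3(BJ)/def2-SVP in the gas phase.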